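In `C[Si](C)(C)C[S:8][OH:1]` a (trimethylsilyl)methyl group sits on S8; in `[OH:1][S:8]c1cccnc1` a 3-pyridyl group sits on the same atom. In both molecules S8 also carries O1, and O1 carries the hydrogen H1. The partner in both reactions is ethyne, `[CH:2]#[CH:9]`, with its two carbons C2 and C9. For the (trimethylsilyl)methyl member the reaction is drawn as `[CH:2]#[CH:9].C[Si](C)(C)C[S:8][OH:1]>>C[Si](C)(C)C[S@@:8]([CH:9]=[CH2:2])=[O:1]`, and for the 3-pyridyl member as `[CH:2]#[CH:9].c1cncc([S:8][OH:1])c1>>c1cncc([S@:8]([CH:9]=[CH2:2])=[O:1])c1`. H1 moves from O1 to C2: C2-H1 forms and O1-H1 breaks, and in the same step C9-S8 forms. The exchanged group stands directly on S8, an atom that gains a bond, and S8 is bonded to O1, the atom that loses H1.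

What does the exchange do to the barrier? Does its effect at the transition state stay at S8, or does it reach the bonds to H1, which lie further from the group? Unless something else is named, barriers are counted from the separated molecules and given in electronic energy, in the gas phase, at ωB97M-V/def2-TZVP//B3LYP-D3(BJ)/def2-SVP. For this pair, from the 3-pyridyl member to the (trimethylsilyl)methyl member the barrier in electronic energy above the separated molecules at ωB97M-V/def2-TZVP//B3LYP-D3(BJ)/def2-SVP in the gas phase goes down by 1.1 kcal/mol, from 13.5 kcal/mol to 12.4 kcal/mol.

How long are the three reacting bonds at each saddle point? The (trimethylsilyl)methyl member shows C2-H1 at 1.50 Å and C9-S8 at 2.35 Å and O1-H1 at 1.13 Å at the transition state of the (trimethylsilyl)methyl member, and the 3-pyridyl member shows C2-H1 at 1.44 Å and C9-S8 at 2.37 Å and O1-H1 at 1.17 Å at the transition state of the 3-pyridyl member. The group stands on S8. The bond to ask about next is C9-S8. The bond orders are of Wiberg's kind, in the IAO basis, at B3LYP-D3(BJ)/def2-SVP. The two members are about the same in the C9-S8 distance and the mean share of their change in bond order that the three forming and breaking bonds have made, all at the transition state.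

Attention then moves to H1. On the oxygen side, O1-H1 at the transition state of the 3-pyridyl member, 1.17 Å, is longer than that bond at the transition state of the (trimethylsilyl)methyl member, 1.13 Å. On the carbon side, C2-H1 at the transition state of the (trimethylsilyl)methyl member, 1.50 Å, is longer than that bond at the transition state of the 3-pyridyl member, 1.44 Å. How do these two bonds stand against each other within each member? At the transition state of the (trimethylsilyl)methyl member, O1-H1 and C2-H1 are about equally far along, and at the transition state of the 3-pyridyl member, O1-H1 and C2-H1 are about equally far along. How evenly do the bonds change across the step? The synchronicity at the transition state of the (trimethylsilyl)methyl member, 0.89, is smaller than that at the transition state of the 3-pyridyl member, 0.96.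

Where does the step end? The products are `[CH2:2]=[CH:9][S@@:8](=[O:1])C[Si](C)(C)C` and `[CH2:2]=[CH:9][S@:8](=[O:1])c1cccnc1`, and the reaction energy in electronic energy between the separate, relaxed molecules of the two sides at ωB97M-V/def2-TZVP//B3LYP-D3(BJ)/def2-SVP in the gas phase for the (trimethylsilyl)methyl member, -33.3 kcal/mol, is lower than that for the 3-pyridyl member, -30.6 kcal/mol. How does the barrier go with the C2-H1 distance at the transition state?

In this pair the lower barrier in electronic energy above the separated molecules at ωB97M-V/def2-TZVP//B3LYP-D3(BJ)/def2-SVP in the gas phase goes with the longer C2-H1 distance at the transition state.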